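`O=[N+]([O-])c1c[cH:1][cH:4][cH:11][c:6]1[O:10][CH2:5][CH:7]=[CH2:3]`

Two bonds define this step: C11-C3 forms and O10-C5 breaks. In the reactant `O=[N+]([O-])c1c[cH:1][cH:4][cH:11][c:6]1[O:10][CH2:5][CH:7]=[CH2:3]` the allyl group hangs on the ether oxygen O10 through its methylene carbon C5, and the terminal alkene carbon C3 lies at the other end of the three-carbon chain. The ring carbon C11, next to the oxygen-bearing C6, still carries its hydrogen; the ring position on the other side of C6 holds the nitro group. In the product `O=[N+]([O-])C1=C[CH:1]=[CH:4][C@H:11]([CH2:3][CH:7]=[CH2:5])[C:6]1=[O:10]` the allyl chain is attached through C3 to C11, which is now a tetrahedral carbon. Within the chain, C7-C3 drops to a single bond and C5-C7 rises to a double bond. At the oxygen, C6-O10 rises to a double bond, which leaves a ketone where the aryl ether stood. The drawn product is a cyclohexadienone.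

At the saddle point, six of the eight labelled atoms form a ring, with a boat shape, and a bond that changes lies outside that ring. The saddle point and the minima on both sides were optimised at B3LYP-D3(BJ)/def2-SVP; the remaining levels are single points on those structures. How high is the barrier at each of them, and how does each differ from the level of the geometries?

A convention is needed before any energy is quoted: unless something else is named, an energy here is an electronic energy at B3LYP-D3(BJ)/def2-SVP in the gas phase, and a barrier is counted from the reactant at its lowest located minimum. For the barrier itself, with the saddle point and the minima on both sides kept as optimised at B3LYP-D3(BJ)/def2-SVP, the barrier in electronic energy above the reactant at its lowest located minimum in the gas phase comes to 37.6 kcal/mol at B3LYP-D3(BJ)/def2-SVP, 40.3 kcal/mol at B3LYP/def2-SVP, 35.4 kcal/mol at B3LYP-D3(BJ)/6-31G(d) and 41.8 kcal/mol at ωB97X-D/6-311+G(d,p).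

The reaction energies belong to a separate question, namely where the dienone lies against the ether. The calculation yields a 13.1 kcal/mol reaction energy in electronic energy between the separate, relaxed molecules of the two sides at B3LYP-D3(BJ)/def2-SVP in the gas phase. The single points give a 13.0 kcal/mol reaction energy in electronic energy between the separate, relaxed molecules of the two sides at B3LYP/def2-SVP//B3LYP-D3(BJ)/def2-SVP in the gas phase, followed by an 11.7 kcal/mol reaction energy in electronic energy between the separate, relaxed molecules of the two sides at B3LYP-D3(BJ)/6-31G(d)//B3LYP-D3(BJ)/def2-SVP in the gas phase. The remaining level returns a 9.1 kcal/mol reaction energy in electronic energy between the separate, relaxed molecules of the two sides at ωB97X-D/6-311+G(d,p)//B3LYP-D3(BJ)/def2-SVP in the gas phase.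

The shifts in the barrier can now be taken in the same order of levels. Regarding the dispersion term, at B3LYP-D3(BJ)/def2-SVP, in electronic energy, the D3(BJ) dispersion term lowers the barrier, counted from the reactant at its lowest located minimum, by 2.7 kcal/mol. With the other basis set, set against B3LYP-D3(BJ)/def2-SVP, B3LYP-D3(BJ)/6-31G(d)//B3LYP-D3(BJ)/def2-SVP lowers the barrier, counted from the reactant at its lowest located minimum, by 2.1 kcal/mol, both in electronic energy in the gas phase. Finally, set against B3LYP-D3(BJ)/def2-SVP, ωB97X-D/6-311+G(d,p)//B3LYP-D3(BJ)/def2-SVP raises the barrier, counted from the reactant at its lowest located minimum, by 4.3 kcal/mol, both in electronic energy in the gas phase.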